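`CCC[C@H:7]1[CH2:3][C:9](=O)[O:4]1>>CCC[CH:7]=[CH2:3].O=[C:9]=[O:4]`

`CN(C)C(=O)[C@H:7]1[CH2:3][C:9](=O)[O:4]1>>CN(C)C(=O)[CH:7]=[CH2:3].O=[C:9]=[O:4]`

The pair shown is made of two reactions of a single class: from left to right as drawn, a loss of carbon dioxide from a beta-lactone ([2+2] cycloreversion to an alkene) each time.

Both the propyl member and the dimethylcarbamoyl member have on the left-hand side one four-membered ring, closed by C7, C3, C9 and O4, in which C9 carries a carbonyl oxygen outside the ring. On the right-hand side of each reaction stand two separate molecules, an alkene and carbon dioxide, and the ring is gone. Two bonds break, the same two in both members. C3-C9 breaks. C7-O4 breaks. C3-C7, a single bond on the left-hand side, rises to a double bond, and this is the alkene of the right-hand side. O4-C9 rises to a double bond, and C9 with its two oxygens makes up the carbon dioxide. The one group changed from one member to the other is the group on C7. In the propyl member it is a chain of three carbons. In the dimethylcarbamoyl member it is a carbonyl group whose carbon is bonded to C7 and to a nitrogen bearing two methyl groups. On each side of both reactions this group sits directly on C7, an atom whose bonds change: on a ring carbon on the left-hand side, on an alkene carbon on the right-hand side.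

For both members the reaction energy is taken between the separate, relaxed molecules of the two sides, right-hand side less left-hand side; the reaction energies compared are electronic ones, from the single level B3LYP-D3(BJ)/def2-SVP; a difference of 1.0 kcal/mol or less is too close to call; above that, the lower reaction energy is the more negative or less positive one; reactants and products keep their gas-phase structures, and the solvent model is applied to these in a single-point calculation. The propyl member has a reaction energy of -6.9 kcal/mol in the gas phase, the dimethylcarbamoyl member one of -9.4 kcal/mol; the dimethylcarbamoyl member's reaction energy is the lower of the two, by 2.5 kcal/mol. The reaction energies in a conductor-like polarizable continuum model of toluene are -5.0 kcal/mol (the propyl member) and -8.9 kcal/mol (the dimethylcarbamoyl member); the two differ by 3.9 kcal/mol, with the dimethylcarbamoyl member the lower. Subtracting the propyl member's reaction energy from the dimethylcarbamoyl member's gives the energy of a formal exchange: the dimethylcarbamoyl member's reaction forwards, the propyl member's backwards. As the medium changes, the propyl member's reaction energy shifts by +1.9 kcal/mol, the dimethylcarbamoyl member's by +0.5 kcal/mol; the difference reads -2.5 kcal/mol in the gas phase and -3.9 kcal/mol in the conductor-like model of toluene and so changes by 1.4 kcal/mol. For this class the count runs over 196 pairs, which draw on 106 reactions: 0.3 kcal/mol is the median size of a difference's change, 1.4 kcal/mol that of a reaction energy's shift; in eight pairs out of ten the change is 0.5 kcal/mol or less; of 140 pairs with a lower member in the gas phase, that member is still the lower in the conductor-like model of toluene in 133, the other one in none, and the call is too close in 7; this pair is part of that count. For one more pair from the class, the difference in the gas phase is kept as the estimate in the conductor-like model of toluene, with 0.5 kcal/mol either way covering eight cases out of ten; the lower member stays the lower in 133 of 140 pairs that can be ranked; single reaction energies are shifted at least twice as much, 1.4 kcal/mol against 0.3 kcal/mol in the median; the counts compare one setting with the other and give no verdict on the continuum model. Carried over unchanged, this pair's difference would be off by 1.4 kcal/mol, outside the 0.5 kcal/mol allowed; the dimethylcarbamoyl member stays the lower member, in the gas phase and in the conductor-like model of toluene.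

How often such an estimate holds was counted on some computed cases of the class; for further cases it may hold less often.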